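The question is how the step `N[CH:3](C[CH:5]=[O:2])[NH2:8]>>[H]/[N:8]=[C:3](\N)C[CH2:5][OH:2]` runs: which bonds change in which order, where its transition state lies and how high its barrier stands.

The answer starts from the groups as drawn. In `N[CH:3]([NH2:8])C[CH:5]=[O:2]` the carbon C3 carries two amino groups and one hydrogen, H3. One of these amino groups is N8, and H8 is one of its two hydrogens. A methylene group links C3 to C5, and C5 is the carbon of an aldehyde group whose oxygen is O2. In `[H]/[N:8]=[C:3](\N)C[CH2:5][OH:2]` the carbon C3 has lost H3 and stands in a double bond to N8, with the second amino group still on it. C5 now carries the former H3 and O2 now carries the former H8, so the aldehyde group has become an alcohol group. Two bonds form, C5-H3 and O2-H8. Two bonds break, C3-H3 and N8-H8. C3-N8 rises to a double bond and C5-O2 drops to a single bond. The reacting atoms form a ring of six atoms at the transition state.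

The forecaster reasoned that C3 would give up H3 to C5 as a hydride. It expected N8 to hand H8 to O2 as a proton. The forecaster argued that the two transfers would be coupled. It expected the negative charge growing on O2 to pull H8 off N8. The forecaster concluded that C3-H3 should change before N8-H8. It thought the proton should come on the same slope once O2 had become basic enough. The forecaster expected a path in two stages through one saddle. It expected a transition state near the middle of the path because the bridge for H3 would be only partly made there. The forecaster reasoned that the barrier would come mainly from the bent, poorly overlapping bridge that H3 must cross over the one carbon between C3 and C5. The donating amino groups should offset that cost only in part.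

Now the path itself. Barriers are counted from the minimum at the reactant end of the path; unless something else is named they are given in electronic energy, in the gas phase, at B3LYP-D3(BJ)/def2-SVP. The bond orders are of Wiberg's kind, in the IAO basis. On the climb, the atoms to watch are H3 with C3 and C5 on either side, and H8 with N8 and O2 on either side. 24% into the stretch of the path in which the bonds change, the electronic energy at B3LYP-D3(BJ)/def2-SVP in the gas phase stands at 44.2 kcal/mol above the minimum at the reactant end of the path; C5-H3 is 1.58 Å long (bond order 0.34), O2-H8 is 1.88 Å long (0.07), C3-H3 is 1.57 Å long (0.43), N8-H8 is 1.03 Å long (0.83).

Where does the transition state lie? The transition state comes at 30% of the stretch of the path in which the bonds change. Regarding position, the blind forecast that the transition state would be central does not hold: judged by how far the bond changes have come, the transition state is early.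

How high is the saddle point? The calculation gives a barrier of 45.3 kcal/mol in electronic energy above the minimum at the reactant end of the path at B3LYP-D3(BJ)/def2-SVP in the gas phase. Beside that stands a barrier of 51.1 kcal/mol in electronic energy above the minimum at the reactant end of the path at ωB97M-V/def2-TZVP//B3LYP-D3(BJ)/def2-SVP in the gas phase. The blind forecast of 38.0 kcal/mol for the barrier in electronic energy above the minimum at the reactant end of the path at B3LYP-D3(BJ)/def2-SVP in the gas phase lies 7.3 kcal/mol under the calculated value.

Do the bonds change together or one after the other? Take the two bonds of H3 to begin with. C3-H3 reaches half of its change at 23% of the stretch of the path in which the bonds change, and C5-H3 reaches half of its change at 30% of that stretch. Then come the two bonds of H8. N8-H8 reaches half of its change at 81% of that stretch, and O2-H8 reaches half of its change at 81% of that stretch. The blind forecast that C3-H3 would change before N8-H8 along the path holds: along the path N8-H8 lags behind C3-H3. Along the path N8-H8 and O2-H8 change together. Along the path C5-H3 changes before O2-H8. The shape of the whole path comes next. The blind forecast that the path would run in two stages does not hold: the path has a single stage.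

Past the saddle point, the atoms to inspect are the same ones again, with H8 now the hydrogen to watch between N8 and O2. 100% into the stretch of the path in which the bonds change, the electronic energy at B3LYP-D3(BJ)/def2-SVP in the gas phase stands at 2.3 kcal/mol below the minimum at the reactant end of the path; C5-H3 is 1.11 Å long (bond order 0.93), O2-H8 is 1.01 Å long (0.70), C3-H3 is 2.48 Å long (0.00), N8-H8 is 1.62 Å long (0.18). At 100% of that stretch the path is not yet at its end: the energy there lies 6.2 kcal/mol above the minimum at the product end of the path. The calculation gives a reaction energy in electronic energy between the minima at the two ends of the path at B3LYP-D3(BJ)/def2-SVP in the gas phase that comes to -8.5 kcal/mol.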